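`C[N+:2](C)(C)[N-:5][C:4](=[O:7])[CH2:1]c1cc(F)cc(F)c1`

A: One group changes between the two structures: the group on C1 is 3,5-difluorophenyl in one member and 2-fluorophenyl in the other. Everything else is the same.

B: Draw both for me.

A: The 3,5-difluorophenyl member runs `C[N+:2](C)(C)[N-:5][C:4](=[O:7])[CH2:1]c1cc(F)cc(F)c1>>C[N:2](C)C.Fc1cc(F)cc([CH2:1][N:5]=[C:4]=[O:7])c1`, and the 2-fluorophenyl member runs `C[N+:2](C)(C)[N-:5][C:4](=[O:7])[CH2:1]c1ccccc1F>>C[N:2](C)C.Fc1ccccc1[CH2:1][N:5]=[C:4]=[O:7]`.

B: Which bonds are touched?

A: C1-N5 forms, C1-C4 breaks and N5-N2 breaks, in the same step. C1 moves from C4 to N5, and the amine leaves N5.

B: And where does the varied group sit relative to those bonds?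

A: Directly on C1, an atom with one bond forming and one breaking. The fluorines stand further off, on the ring of that group.

B: Then two questions are open. What does the change do to the barrier, and how do the two bonds at C1 stand against N5-N2 in each member?

A: For the energies, unless something else is named, an energy here is an electronic energy at ωB97M-V/def2-TZVP on geometries from B3LYP-D3(BJ)/def2-SVP in the gas phase and a barrier is counted from the reactant at its lowest located minimum. In the calculation, from the 2-fluorophenyl member to the 3,5-difluorophenyl member the barrier in electronic energy above the reactant at its lowest located minimum at ωB97M-V/def2-TZVP//B3LYP-D3(BJ)/def2-SVP in the gas phase goes up by 1.2 kcal/mol, from 36.9 kcal/mol to 38.1 kcal/mol.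

B: Now the transition states. Begin with the bonds at C1, where the group sits.

A: For the bonds, the bond orders are of Wiberg's kind, in the IAO basis and the charges are IAO charges, at B3LYP-D3(BJ)/def2-SVP. At the transition state of the 3,5-difluorophenyl member, C1-N5 is less advanced than N5-N2, and at the transition state of the 3,5-difluorophenyl member, C1-C4 is less advanced than N5-N2.

B: And the 2-fluorophenyl member?

A: Here N5-N2 is further along than C1-N5 at the transition state of the 2-fluorophenyl member, and at the transition state of the 2-fluorophenyl member, N5-N2 is further along than C1-C4.

B: Where does the saddle point stand on the path, and how do the charges on the reacting atoms compare?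

A: The transition state is central in both members, and the two members are about the same in the mean share of their change in bond order that the three forming and breaking bonds have made, the charge on C1, the charge on C4, the charge on N5, the charge on N2 and the synchronicity, all at the transition state.

B: Where does the step end, once the amine has gone?

A: With the two products apart, the reaction energy in electronic energy between the separate, relaxed molecules of the two sides at ωB97M-V/def2-TZVP//B3LYP-D3(BJ)/def2-SVP in the gas phase for the 3,5-difluorophenyl member, -11.3 kcal/mol, is higher than that for the 2-fluorophenyl member, -12.9 kcal/mol.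

B: And the barriers on the method that supplied the geometries?

A: There the barrier in electronic energy above the reactant at its lowest located minimum at B3LYP-D3(BJ)/def2-SVP in the gas phase for the 2-fluorophenyl member, 31.2 kcal/mol, is lower than that for the 3,5-difluorophenyl member, 32.3 kcal/mol.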